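`C[C:1](=[O:9])/[C:8](C)=[CH:3]/C`

Student: What does it do to the barrier of this ring closure if the methyl group on C1 is swapped for an amino group?

Start with the structures as drawn. The methyl member is `C[C:1](=[O:9])/[C:8](C)=[CH:3]/C` and the amino member is `C/[CH:3]=[C:8](\C)[C:1](N)=[O:9]`. In both, C1 carries the doubly bonded O9 and is joined to C8, which bears a methyl group and is doubly bonded to C3, itself carrying a methyl group. The closure is `C[C:1](=[O:9])/[C:8](C)=[CH:3]/C>>C[C:1]1=[C:8](C)[C@H:3](C)[O:9]1`. C3-O9 forms, and the four reacting atoms make up a ring. C8-C3 drops to a single bond. C1-C8 rises to a double bond. C1-O9 drops to a single bond. The varied group sits directly on C1, a ring atom whose bonds to both neighbours change, and one atom away from the O9 end of the new bond.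

From the structures alone, a forecaster expected the amino group to act mainly through the reactant. The forecaster reasoned that the nitrogen lone pair delocalizes into the carbonyl group and stabilizes the starting amide. It reasoned that this stabilization would be largely given up on the way to the transition state, and that donation into the developing double bond would repay only part of it. The ketone was thought to have nothing of that kind to sacrifice. The forecaster therefore expected the methyl member to close over the lower barrier, with a penalty for the amide.

Now the energies need a convention: what follows is electronic energy at ωB97M-V/def2-TZVP on geometries from B3LYP-D3(BJ)/def2-SVP in the gas phase wherever nothing else is named, with each barrier counted from the minimum at the reactant end of the path. On the two barriers, the blind forecast that the methyl member would have the lower barrier holds: the barrier in electronic energy above the minimum at the reactant end of the path at ωB97M-V/def2-TZVP//B3LYP-D3(BJ)/def2-SVP in the gas phase for the methyl member, 49.2 kcal/mol, is lower than that for the amino member, 55.9 kcal/mol. From one member to the other, the calculation gives that the barrier in electronic energy above the minimum at the reactant end of the path at ωB97M-V/def2-TZVP//B3LYP-D3(BJ)/def2-SVP in the gas phase of the amino member lies 6.7 kcal/mol above that of the methyl member. On the size of that difference, the blind forecast of 4.0 kcal/mol for the gap by which the methyl member would lie below the other, both barriers taken in electronic energy above the minimum at the reactant end of the path at ωB97M-V/def2-TZVP//B3LYP-D3(BJ)/def2-SVP in the gas phase, came out 2.7 kcal/mol too small.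

Next look at the two transition states. On their place along the path, the transition state is central in both members. For the charges, the charges are IAO charges and the bond orders are of Wiberg's kind, in the IAO basis, at B3LYP-D3(BJ)/def2-SVP. C3 is one end of the new bond, and there the charge on C3 at the transition state of the methyl member, 0.10 e, and that at the transition state of the amino member, 0.11 e, are about the same. At the other end the calculation gives -0.46 e on O9 at the transition state of the methyl member and -0.48 e on O9 at the transition state of the amino member. As for where the step ends, the reaction energy in electronic energy between the minima at the two ends of the path at ωB97M-V/def2-TZVP//B3LYP-D3(BJ)/def2-SVP in the gas phase for the methyl member, 21.2 kcal/mol, is lower than that for the amino member, 35.4 kcal/mol.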